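The bonds to be made and broken join the named atoms in `COc1cccc([C@H:1]2O[CH2:7][CH:2]=[CH:5]2)c1>>COc1cccc(-[c:1]2o[cH:7][cH:2][cH:5]2)c1.[H][H]`. H1-H7 forms. H1-C1 breaks. C7-H7 breaks. The step drawn here, read from left to right, is a loss of dihydrogen from a five-membered ring (a 1,4-elimination across the ring).

The reactant is a neutral molecule with two rings joined by one single bond. One is a benzene ring carrying a methoxy group, and that group stands meta to the bond joining the two rings. The other ring has five members: C1, the ring oxygen, C7, C2 and C5, with C5 joined back to C1. It holds one carbon-carbon double bond, between C2 and C5.

C1 is the carbon that carries the benzene ring. Its four neighbours are the benzene ring, the ring oxygen, C5 and H1. All four are different, so C1 is a stereocentre as drawn. C7 stands on the other side of the ring oxygen. It is a methylene carbon, bearing H7 and a second hydrogen, and it is bonded to the ring oxygen and to C2. C2 and C5 each bear one hydrogen. Those two hydrogens stay in place, as does the second hydrogen on C7. The ring oxygen keeps its bonds to C1 and C7, and the methoxy group and the benzene ring are untouched.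

The new organic molecule is a furan that carries the benzene ring at C1. In its ring, C1-C5 rises to a double bond, C2-C7 rises to a double bond, and C5-C2 drops to a single bond. C1 now bears no hydrogen and is no stereocentre, and C7 bears one hydrogen.

Both barriers count from the reactant at its lowest located minimum, at B3LYP-D3(BJ)/def2-SVP, with geometries and harmonic frequencies of that level, as an ideal gas at 298.15 K and 1 atm; in this class one molecule passes through the saddle point. A Gibbs free energy of activation adds to the electronic barrier the changes in zero-point energy, thermal enthalpy and, times minus the temperature, entropy. A correction of -3.9 kcal/mol leads from 48.7 kcal/mol in electronic energy to 44.8 kcal/mol in free energy. In the 159 reactions counted for this class the median correction is -4.1 kcal/mol, four in five from -4.8 kcal/mol to -3.7 kcal/mol; here it lies inside that range. Taking 4.1 kcal/mol off the electronic barrier of each of these reactions gave the one in free energy to within 0.7 kcal/mol in at least four cases in five: the margin to keep. 48.7 kcal/mol less 4.1 kcal/mol leaves 44.6 kcal/mol; computed: 44.8 kcal/mol; the gap, 0.2 kcal/mol, lies inside the margin.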